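I start with the drawing: `CCS[C:7]([O:9][CH2:1][CH:3]=[CH2:5])=[S:4]>>CCS[C:7](=[O:9])[S:4][CH2:5][CH:3]=[CH2:1]`. On the left, C7 carries an ethyl-bearing sulfur, a double bond to S4 and a single bond to O9. O9 holds the allyl chain through C1. C3 is the middle carbon of that chain, and C5 is its terminal methylene end, joined to C3 by a double bond. On the right, C7 has a double bond to O9 and a single bond to S4. S4 now holds the allyl chain through C5, and the chain's double bond stands between C1 and C3.

I count the changes. S4-C5 forms and O9-C1 breaks. C7-O9 rises to a double bond, and S4-C7 drops to a single bond. C1-C3 rises to a double bond, and C3-C5 drops to a single bond.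

The step drawn here, read from left to right, is a concerted [3,3] rearrangement of an O-allylic thiono compound to the S-allylic thiolo compound.

The calculation locates the saddle point and the minima on both sides at B3LYP-D3(BJ)/def2-SVP in the gas phase. At the saddle point the reacting atoms form a ring of six atoms, a chair. Every other level is a single point on those geometries. So I have two questions. What does each other level do to the barrier? And how high is the barrier at each level?

Unless something else is named, an energy here is an electronic energy at B3LYP-D3(BJ)/def2-SVP in the gas phase, and a barrier is counted from the reactant at its lowest located minimum.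

I take the shifts one level at a time. The opening level differs from the geometry's own in both the dispersion term and the basis set. To begin, going from B3LYP-D3(BJ)/def2-SVP to B3LYP/6-31G(d)//B3LYP-D3(BJ)/def2-SVP, in electronic energy in the gas phase, raises the barrier, counted from the reactant at its lowest located minimum, by 1.5 kcal/mol. The next level keeps the basis set of the geometry's own level. Here, going from B3LYP-D3(BJ)/def2-SVP to B3LYP/def2-SVP//B3LYP-D3(BJ)/def2-SVP, in electronic energy in the gas phase, raises the barrier, counted from the reactant at its lowest located minimum, by 3.0 kcal/mol. The third level differs from the geometry's own in the basis set alone. Then, going from B3LYP-D3(BJ)/def2-SVP to B3LYP-D3(BJ)/6-31G(d)//B3LYP-D3(BJ)/def2-SVP, in electronic energy in the gas phase, lowers the barrier, counted from the reactant at its lowest located minimum, by 1.6 kcal/mol. The last level changes functional and basis set at once. Finally, going from B3LYP-D3(BJ)/def2-SVP to M06-2X/def2-TZVP//B3LYP-D3(BJ)/def2-SVP, in electronic energy in the gas phase, raises the barrier, counted from the reactant at its lowest located minimum, by 5.9 kcal/mol.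

Now I turn to the barriers themselves, with the geometry's own level at the head and the others in the same order.

One set of structures, the saddle point and the minima on both sides as optimised at B3LYP-D3(BJ)/def2-SVP, gives a barrier in electronic energy above the reactant at its lowest located minimum in the gas phase of 24.9 kcal/mol at B3LYP-D3(BJ)/def2-SVP, 26.4 kcal/mol at B3LYP/6-31G(d), 27.9 kcal/mol at B3LYP/def2-SVP, 23.3 kcal/mol at B3LYP-D3(BJ)/6-31G(d) and 30.8 kcal/mol at M06-2X/def2-TZVP.

One question remains, and it concerns the two ends of the step. What separates reactant and product at each level? I begin with a reaction energy in electronic energy between the reactant and the product, each at its lowest located minimum at B3LYP-D3(BJ)/def2-SVP in the gas phase that comes to -14.1 kcal/mol. Next I note a reaction energy in electronic energy between the reactant and the product, each at its lowest located minimum at B3LYP/6-31G(d)//B3LYP-D3(BJ)/def2-SVP in the gas phase that comes to -14.2 kcal/mol. Beside it stands a reaction energy in electronic energy between the reactant and the product, each at its lowest located minimum at B3LYP/def2-SVP//B3LYP-D3(BJ)/def2-SVP in the gas phase that comes to -14.1 kcal/mol. Then there is a reaction energy in electronic energy between the reactant and the product, each at its lowest located minimum at B3LYP-D3(BJ)/6-31G(d)//B3LYP-D3(BJ)/def2-SVP in the gas phase that comes to -14.2 kcal/mol. I end on a reaction energy in electronic energy between the reactant and the product, each at its lowest located minimum at M06-2X/def2-TZVP//B3LYP-D3(BJ)/def2-SVP in the gas phase that comes to -13.9 kcal/mol.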